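`C1CC1[N+:3](=[CH2:1])[O-:4].N#CC[N:7]=[CH2:2]`

Which bonds have to be made and broken here, and do you find C1-C2 and O4-N7 among them? Look at the reaction as drawn: `C1CC1[N+:3](=[CH2:1])[O-:4].N#CC[N:7]=[CH2:2]>>N#CC[N:7]1[O:4][N:3](C2CC2)[CH2:1][CH2:2]1`. The step drawn here, read from left to right, is a 1,3-dipolar cycloaddition of a nitrone to an imine. This way round is one of two ways in which these two partners could add; calculation alone does not settle which way such partners take in an experiment.

What do you have on the left? The nitrone `[CH2:1]=[N+:3]([O-:4])C1CC1` has N3 with a formal positive charge, double-bonded to the methylene carbon C1 and single-bonded to O4, which bears the formal negative charge; N3 also carries a cyclopropyl ring. Its partner, the imine `[CH2:2]=[N:7]CC#N`, has a methylene carbon C2 double-bonded to N7, and N7 bears a cyanomethyl group. On the right you find `N#CC[N:7]1[CH2:2][CH2:1][N:3](C2CC2)[O:4]1`, which contains a new five-membered ring. What are its members? Going round, you meet N7, O4, N3, C1 and C2. Now take the bonds. C1-C2 forms between the two methylene carbons, and O4-N7 forms between the oxygen of the nitrone and the nitrogen of the imine. Does anything break outright? Nothing in the drawing does. C1-N3 drops to a single bond, and C2-N7 drops to a single bond. In the product, N3 and O4 carry no formal charge.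

All energies are electronic energies in the gas phase; one set of geometries, optimised at B3LYP-D3(BJ)/def2-SVP, serves both levels; reaction energies are differences between the separate, relaxed molecules of the two sides. From B3LYP-D3(BJ)/def2-SVP to B3LYP-D3(BJ)/def2-TZVP this step's reaction energy goes from -0.6 kcal/mol to 5.6 kcal/mol; that is a shift of +6.2 kcal/mol; the reaction energy's sign turns between the two levels. Within the class, over 73 counted steps, the median shift is +7.7 kcal/mol and eight of ten fall between +6.9 kcal/mol and +9.6 kcal/mol; this step, not one of those counted, lies under that span. On a further step of the class, its reaction energy at B3LYP-D3(BJ)/def2-SVP plus 7.7 kcal/mol stands for the one at B3LYP-D3(BJ)/def2-TZVP; 1.9 kcal/mol is the margin, that span's farthest reach from its median; that margin is on the change of level alone. For this step the rule yields -0.6 kcal/mol plus 7.7 kcal/mol, that is 7.1 kcal/mol, where B3LYP-D3(BJ)/def2-TZVP gives 5.6 kcal/mol, a gap of 1.5 kcal/mol, inside the margin; since the margin is the span's longer side, a step beyond the end nearer the median can still lie inside it. With the geometries unchanged, a better level, ωB97M-V/def2-TZVP, gives this step a reaction energy of -3.2 kcal/mol. Whether the step is uphill or downhill therefore depends on the level.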